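`CC[C:4](=[CH:8]/[CH:7]=[CH2:5])/[CH:9]=[CH:3]\[CH3:10]`

Both reactants carry a methyl carbon, C10, at one end of a seven-carbon chain and a methylene carbon, C5, at the other: C10, C3, C9, C4, C8, C7, C5. The two atoms that gain or lose a bond to H10, C10 and C5, bear no substituent, and neither do their neighbours C3 and C7. The one difference stands on C4, the middle carbon of the chain, three carbons from either end: an ethyl group in `C=C/C=C(\C=C/C)CC`, a 4-hydroxyphenyl group in `C=C/C=C(\C=C/C)c1ccc(O)cc1`.

What has to happen at these atoms? The ethyl member runs `CC[C:4](=[CH:8]/[CH:7]=[CH2:5])/[CH:9]=[CH:3]\[CH3:10]>>CC[C:4](/[CH:8]=[CH:7]\[CH3:5])=[CH:9]/[CH:3]=[CH2:10]`, and the 4-hydroxyphenyl member makes the same changes. The H10-C10 bond breaks and the H10-C5 bond forms. C10-C3, C9-C4 and C8-C7 each rise to a double bond, while C3-C9, C4-C8 and C7-C5 each drop to a single bond. The varied group sits on an atom with two chain bonds that change order, and that atom never touches H10.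

What should the change at C4 do to the barrier? The forecaster reasoned that the middle of an odd chain would be a nodal position for the delocalised electrons. It expected a group there to couple only weakly with the two ends. The two barriers should then lie close on electronic grounds. The forecaster thought that the ring would keep its conjugation in a twisted, helical transition state. It reasoned that the chain would curl away from the ring there. It expected the electron-rich ring to polarise the migrating hydrogen weakly. It judged that the ethyl group would gain less from that curling. The forecaster concluded that the 4-hydroxyphenyl member would have the lower barrier, by a gap that should stay small.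

Unless something else is named, an energy here is an electronic energy at ωB97M-V/def2-TZVP on geometries from B3LYP-D3(BJ)/def2-SVP in the gas phase, and a barrier is counted from the reactant at its lowest located minimum. The blind forecast that the 4-hydroxyphenyl member would have the lower barrier holds: the barrier in electronic energy above the reactant at its lowest located minimum at ωB97M-V/def2-TZVP//B3LYP-D3(BJ)/def2-SVP in the gas phase for the ethyl member, 28.5 kcal/mol, is higher than that for the 4-hydroxyphenyl member, 27.1 kcal/mol. On the size of the gap, the blind forecast of 1.5 kcal/mol for the gap by which the 4-hydroxyphenyl member would lie below the other, both barriers taken in electronic energy above the reactant at its lowest located minimum at ωB97M-V/def2-TZVP//B3LYP-D3(BJ)/def2-SVP in the gas phase, came out 0.1 kcal/mol too large, which counts as a hit. In the calculation, the barrier in electronic energy above the reactant at its lowest located minimum at ωB97M-V/def2-TZVP//B3LYP-D3(BJ)/def2-SVP in the gas phase of the 4-hydroxyphenyl member lies 1.4 kcal/mol below that of the ethyl member.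

What do the two bonds to H10 look like at the saddle point? The forming bond is H10-C5, the breaking bond H10-C10, and the optimised structures give a length for each. H10-C5 at the transition state of the ethyl member, 1.37 Å, and H10-C10, 1.38 Å, are about the same. H10-C5 at the transition state of the 4-hydroxyphenyl member, 1.38 Å, and H10-C10, 1.37 Å, are about the same.

Bond orders are Wiberg bond orders in the IAO basis, at B3LYP-D3(BJ)/def2-SVP. How far, then, has each of these bonds come? H10-C10 and H10-C5 are about equally far along at the transition state of the ethyl member, and H10-C10 and H10-C5 are about equally far along at the transition state of the 4-hydroxyphenyl member. The two members are about the same in the H10-C5 distance, the H10-C10 distance, the share of its change in bond order that H10-C5 has made and the share of its change in bond order that H10-C10 has made, all at the transition state.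

Where on the path does the saddle point stand? The transition state is central in both members. And where does the step end? The reaction energy in electronic energy between the separate, relaxed molecules of the two sides at ωB97M-V/def2-TZVP//B3LYP-D3(BJ)/def2-SVP in the gas phase for the ethyl member, 0.0 kcal/mol, and that for the 4-hydroxyphenyl member, 0.0 kcal/mol, are about the same.

The final comparison returns to the barriers: the barrier in electronic energy above the reactant at its lowest located minimum at B3LYP-D3(BJ)/def2-SVP in the gas phase for the ethyl member, 20.9 kcal/mol, and that for the 4-hydroxyphenyl member, 20.7 kcal/mol, are about the same.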